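Begin with the bonds you have to make and break in `COC(=O)[C:3](C(C)=O)=[N+:2]=[N-:5].CCOC[C:1]#[CH:4]>>CCOC[C:1]1=[CH:4][C@@:3](C(C)=O)(C(=O)OC)[N:2]=[N:5]1`. C3-C4 forms, N5-C1 forms, and C3-N2 drops to a single bond. C4-C1 is a triple bond in `[CH:4]#[C:1]COCC` and a double bond in the product. Follow the atoms round and you can read off one ring of five: C1, C4, C3, N2 and N5. C3 keeps its acetyl group and its methyl ester group, and C1 keeps its ethoxymethyl chain.

As drawn, from left to right, this step is a 1,3-dipolar cycloaddition of a diazo compound to an alkyne.

How high is the barrier of this step? And when you quote one number for it, what kind of energy do you mean, and counted from where? Let us fix our terms: unless something else is named, barriers are counted from the separated molecules and given in electronic energy, in the gas phase, at ωB97M-V/def2-TZVP//B3LYP-D3(BJ)/def2-SVP. The calculation gives this step a barrier of 22.5 kcal/mol in electronic energy above the separated molecules at ωB97M-V/def2-TZVP//B3LYP-D3(BJ)/def2-SVP in the gas phase.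

Now let the molecules vibrate. What do you get? You get a barrier of 23.1 kcal/mol in electronic energy with zero-point energy above the separated molecules at ωB97M-V/def2-TZVP//B3LYP-D3(BJ)/def2-SVP in the gas phase. Move one rung on the ladder, and the step shows a barrier of 22.8 kcal/mol in enthalpy above the separated molecules at ωB97M-V/def2-TZVP//B3LYP-D3(BJ)/def2-SVP in the gas phase. And the next rung? Here the step carries a barrier of 35.0 kcal/mol in free energy (harmonic, 1 atm) above the separated molecules at ωB97M-V/def2-TZVP//B3LYP-D3(BJ)/def2-SVP in the gas phase.

What about the soft vibrations? The treatment of low modes after Grimme places each vibration's entropy between that of a harmonic oscillator and that of a free rotor, the softer the vibration the closer to the rotor, while zero-point energy and enthalpy stay harmonic. With that treatment in place, the step carries a barrier of 36.7 kcal/mol in free energy (low modes after Grimme, 1 atm) above the separated molecules at ωB97M-V/def2-TZVP//B3LYP-D3(BJ)/def2-SVP in the gas phase.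

One switch remains on this ladder, the standard state. Change it in the harmonic count, and you arrive at a barrier of 33.1 kcal/mol in free energy (harmonic, 1 M) above the separated molecules at ωB97M-V/def2-TZVP//B3LYP-D3(BJ)/def2-SVP in the gas phase. Change it in the Grimme count, and you arrive at a barrier of 34.8 kcal/mol in free energy (low modes after Grimme, 1 M) above the separated molecules at ωB97M-V/def2-TZVP//B3LYP-D3(BJ)/def2-SVP in the gas phase.

Now, from where do you count? Up to now every number started at the separated molecules. The two partners can also meet in a complex, and that minimum is a starting point of its own. From that minimum the step has a barrier of 27.7 kcal/mol in electronic energy above the complex of the two partners at ωB97M-V/def2-TZVP//B3LYP-D3(BJ)/def2-SVP in the gas phase. Its partner on the harmonic ladder is a barrier of 28.8 kcal/mol in free energy (harmonic, 1 atm) above the complex of the two partners at ωB97M-V/def2-TZVP//B3LYP-D3(BJ)/def2-SVP in the gas phase. Counted from the complex of the two partners the barrier in electronic energy at B3LYP-D3(BJ)/def2-SVP in the gas phase is 7.9 kcal/mol higher than counted from the separated molecules. The depth of the complex is no sharp number here: in a double-zeta basis close partners borrow each other's basis functions, and that lowers both the complex and the transition state by a few kcal/mol against the separated molecules.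

Where does the step lead? It leads to `CCOCC1=C[C@@](C(C)=O)(C(=O)OC)N=N1`. The step has a reaction energy that comes to -34.6 kcal/mol in electronic energy between the minima at the two ends of the path at ωB97M-V/def2-TZVP//B3LYP-D3(BJ)/def2-SVP in the gas phase. The step shows a reaction energy that comes to -31.0 kcal/mol in electronic energy between the minima at the two ends of the path at B3LYP-D3(BJ)/def2-SVP in the gas phase.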